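Bonds to make and break in `CO[c:8]1[cH:3][cH:2]oc(=O)[cH:4]1.CO[C:6]#[C:9]C>>CO[C:8]1=[CH:3][C@@H:2]2OC(=O)[C@H:4]1[C:9](C)=[C:6]2OC`: C4-C9 and C2-C6 form, and none breaks. As drawn, from left to right, this step is a Diels-Alder reaction of a 2-pyrone with an alkyne. The ring of `CO[c:8]1[cH:3][cH:2]oc(=O)[cH:4]1` has six atoms, with the ring oxygen joined to the carbonyl carbon. Written with localised double bonds, that ring has C4-C8 and C3-C2 as its carbon-carbon double bonds. C4-C8 drops to a single bond, C3-C2 drops to a single bond, and C8-C3 rises to a double bond. In `C[C:9]#[C:6]OC`, the triple bond C9-C6 becomes a double bond. On the ring, C2 carries a hydrogen and the ring oxygen, C4 carries a hydrogen and the carbonyl carbon, and C8 carries a methoxy group. On the alkyne, C6 carries a methoxy group and C9 a methyl group. The new bonds join the methyl-bearing C9 to C4 and the methoxy-bearing C6 to C2. In `CO[C:8]1=[CH:3][C@@H:2]2OC(=O)[C@H:4]1[C:9](C)=[C:6]2OC`, a new six-membered carbon ring runs through C2, C3, C8, C4, C9 and C6, and the ester link spans it from C2 to C4 as a bridge. Every structure stays as optimised in the gas phase; a solvent model changes the energy alone; the zero of every barrier is the separated molecules; barriers are told in electronic energy, at B3LYP-D3(BJ)/def2-SVP. This step's barrier stands at 22.0 kcal/mol in the gas phase and at 22.8 kcal/mol in a conductor-like polarizable continuum model of toluene; that makes a shift of +0.8 kcal/mol. Taking the 389 counted steps of the class together, the same change of medium shifts the barrier by +0.7 kcal/mol in the median, and by +0.3 kcal/mol to +1.2 kcal/mol in eight of ten; this step is one of the counted; it lies within that span. With a further step of the class in view, the barrier in the gas phase plus 0.7 kcal/mol serves as the estimate of the one in the conductor-like model of toluene, in most cases within 0.5 kcal/mol, the farthest that the span runs from its median; no error of a continuum model is in that margin, only the spread of the shift; the margin of this class is larger than half of its median shift (0.5 kcal/mol against 0.7 kcal/mol): in eight of ten counted steps the barrier shifts the same way, by +0.3 kcal/mol at one end and +1.2 kcal/mol at the other. This step's barrier by the rule is 22.0 kcal/mol plus 0.7 kcal/mol, which is 22.7 kcal/mol; in the conductor-like model of toluene the calculation finds 22.8 kcal/mol, a distance of 0.1 kcal/mol, inside the margin; had nothing been added, 0.8 kcal/mol would lie between the two.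

How often such an estimate holds was counted on some computed cases of the class; for further cases it may hold less often.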